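Looking at `CC(=O)OC[C:3](=[CH2:6])[CH2:2][N+:4](C)(C)[O-:5]>>CC(=O)OC[C:3]([CH2:6][O:5][N:4](C)C)=[CH2:2]`, the forecaster pictured a single cyclic shift. In that picture C2-N4 would break while O5 would attach to C6, and the double bond would migrate from C6-C3 to C3-C2.

As drawn, from left to right, this step is a [2,3]-Meisenheimer rearrangement of an allylic amine oxide.

Start with what the drawing itself shows. On the left, N4 carries two methyl groups and a formal positive charge, and O5 is bonded to it with a formal negative charge. N4 is also bonded to the methylene carbon C2, and C2 is bonded to C3. C3 holds a double bond to the terminal methylene C6 and also bears the acetoxymethyl group. Read along the chain, the atoms run O5, N4, C2, C3, C6, and the new bond joins the two ends of that chain. On the right, the formal charges are gone. C6 is now a saturated methylene bearing O5, and N4 keeps its two methyl groups and its bond to O5. C2 has become the terminal methylene of the alkene. C6-O5 forms and C2-N4 breaks, while C3-C2 rises to a double bond and C6-C3 drops to a single bond. The acetoxymethyl group is drawn unchanged on both sides.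

The forecaster judged the acetoxymethyl group on C3 to be electronically mild. It reasoned that a group joined through a saturated carbon would offer slight inductive withdrawal and no conjugation. The delocalized allyl-like fragment should then be neither helped nor hurt to any large extent. The forecaster concluded that the barrier should be that of an unactivated substrate. The forecaster expected both partial bonds to be long at the transition state. It expected C6-O5 to be the shorter of the two. The forecaster reasoned that the cyclic shift would keep the forming and breaking bonds at comparable extensions. It concluded that the transition state should be central.

Now to the calculation. The first thing a synthetic chemist asks of a step is the height of the pass. To fix the terms, unless the sentence names something else, read every energy as free energy (harmonic, 1 atm) at ωB97M-V/def2-TZVP on geometries from B3LYP-D3(BJ)/def2-SVP in the gas phase and every barrier as measured from the minimum at the reactant end of the path. The calculation gives a barrier of 20.7 kcal/mol at ωB97M-V/def2-TZVP//B3LYP-D3(BJ)/def2-SVP in the gas phase, in free energy (harmonic, 1 atm), above the minimum at the reactant end of the path. The blind forecast of 23.0 kcal/mol for the barrier in free energy (harmonic, 1 atm) above the minimum at the reactant end of the path at ωB97M-V/def2-TZVP//B3LYP-D3(BJ)/def2-SVP in the gas phase was 2.3 kcal/mol too high. Beyond the pass lies the product side, with a -14.8 kcal/mol reaction energy at ωB97M-V/def2-TZVP//B3LYP-D3(BJ)/def2-SVP in the gas phase, in free energy (harmonic, 1 atm), between the minima at the two ends of the path.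

Next comes the geometry, which a chemist can picture more easily than an energy. The bond that has to go is the one from C2 to nitrogen. The optimised reactant has C2-N4 measuring 1.54 Å at the reactant end of the path. The optimised transition state has C2-N4 measuring 2.16 Å at the transition state. The forecast of 2.15 Å for C2-N4 was 0.01 Å too short, which counts as a hit. Turn now to the bond that has to be made, from C6 to oxygen. The same transition state holds C6-O5 measuring 2.18 Å. The forecast of 2.05 Å for C6-O5 was 0.13 Å too short, which counts as a hit. The finished product has C6-O5 measuring 1.43 Å at the product end of the path.

Lengths give one view of the saddle point, and the electrons give another. For these, by bond order is meant the Wiberg bond order in the IAO basis, by charge the IAO charge, at B3LYP-D3(BJ)/def2-SVP. The two bonds in play appear as C6-O5 with a bond order of 0.31 at the transition state and C2-N4 with a bond order of 0.35. The carbon chain between them has C3-C2 with a bond order of 1.39 and C6-C3 with a bond order of 1.52.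

The charges are worth a look atom by atom, each at both points of the path. The oxygen shows a charge of -0.72 e on O5 at the reactant end of the path, set beside a charge of -0.47 e on O5 at the transition state. The nitrogen shows a charge of 0.29 e on N4 at the reactant end of the path, set beside a charge of 0.16 e on N4 at the transition state. The carbon losing the nitrogen shows a charge of -0.17 e on C2 at the reactant end of the path, set beside a charge of -0.26 e on C2 at the transition state. The carbon receiving the oxygen shows a charge of -0.28 e on C6 at the reactant end of the path, set beside a charge of -0.19 e on C6 at the transition state.

That leaves the question of how far along the path the saddle point stands. C6-O5 stands at 32% of its change in bond order, and C2-N4 stands at 60% of its change in bond order. At the transition state, C6-O5 is less advanced than C2-N4. On average the two forming and breaking bonds stand at 46% of their change in bond order at the transition state. The blind forecast that the transition state would be central holds: the saddle point is central.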